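Look at the two molecules as drawn before you think of any energy. `C[CH:2]1O[CH:8]1[CH3:3]` is a ring of three atoms, one oxygen and the carbons C2 and C8, and each of these carbons bears a methyl group. The methyl group on C8 is C3, and one of its hydrogens is H3. The partner, `O=C[CH:1]=[O:6]`, has two aldehyde groups joined directly; C1 and O6 belong to one of them, and the other aldehyde group sits on C1.

What has to happen to reach `C[CH:2](O[CH:8]=[CH2:3])[CH:1](C=O)[OH:6]`? C2-C1 forms and O6-H3 forms. C8-C2 breaks, which opens the small ring, and C3-H3 breaks. C8-C3 rises to a double bond, and C1-O6 drops to a single bond. Which atoms take part? C1, C2, C8, C3, H3 and O6, and at the saddle point they form a ring of six atoms.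

How high does that saddle point lie? You need a convention at this point: unless something else is named, an energy here is an electronic energy at B3LYP-D3(BJ)/def2-SVP in the gas phase, and a barrier is counted from the separated molecules. The optimised structures yield a barrier of 45.7 kcal/mol in electronic energy above the separated molecules at B3LYP-D3(BJ)/def2-SVP in the gas phase.

What does the dispersion term contribute to this number? Leaving it out on the same set of geometries, you get a barrier of 53.1 kcal/mol in electronic energy above the separated molecules at B3LYP/def2-SVP//B3LYP-D3(BJ)/def2-SVP in the gas phase. Put as a shift, at B3LYP-D3(BJ)/def2-SVP, in electronic energy, the D3(BJ) dispersion term lowers the barrier, counted from the separated molecules, by 7.4 kcal/mol.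

And what does the remaining level say? The single points there give a barrier of 52.5 kcal/mol in electronic energy above the separated molecules at M06-2X/def2-TZVP//B3LYP-D3(BJ)/def2-SVP in the gas phase. Against the level of the geometries, in electronic energy in the gas phase, the change from B3LYP-D3(BJ)/def2-SVP to M06-2X/def2-TZVP//B3LYP-D3(BJ)/def2-SVP raises the barrier, counted from the separated molecules, by 6.8 kcal/mol.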